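Look at the two molecules before anything else. One is `C[C:7](C)=[CH:4]N`: a carbon-carbon double bond between C7 and C4, with two methyl groups on C7 and an amino group and one hydrogen on C4. The other is `C[CH2:9][O:2]N`: an ethyl group whose methylene carbon C9 is bonded to O2, and O2 carries an amino group of its own.

What can these two do? Here you meet two channels. In both, C9-O2 breaks and C7-C4 drops to a single bond. In channel 1, drawn as `C[C:7](C)=[CH:4]N.C[CH2:9][O:2]N>>C[C:7](C)([CH:4](N)[O:2]N)[CH2:9]C`, C9-C7 forms and O2-C4 forms. In channel 2, drawn as `C[C:7](C)=[CH:4]N.C[CH2:9][O:2]N>>C[C:7](C)([O:2]N)[C@H:4](N)[CH2:9]C`, C9-C4 forms and O2-C7 forms. So the channels differ in which carbon of the double bond takes C9 and which takes O2. In each channel the reacting atoms C9, O2, C4 and C7 form a ring of four atoms at the transition state.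

What would you expect from the structures alone? Here is the reasoning of a forecaster who saw no number of the calculation. The forecaster reasoned that the nitrogen lone pair on C4 would push electron density onto the remote carbon C7. The forecaster reasoned that C7 would be the nucleophilic end and that its two methyl groups would add a little push. The forecaster argued that C9 would be the electrophilic end of the breaking bond because the oxygen would depart with its electrons. The forecaster thought that channel 1 would pair the nucleophilic C7 with the electrophilic C9. Positive character should then gather on C4 where the nitrogen could stabilise it, and the oxygen should close onto that carbon. The forecaster argued that channel 2 would demand the reverse: C4 would have to attack C9, and the oxygen would have to bond to the electron-rich C7 with its two methyl groups. The forecaster judged that both the charge pattern and the approach of the oxygen would work against that transition state. The forecaster expected that channel 1 would have the lower barrier. It also guessed how large the gap between the two barriers would be.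

Energies are given in electronic energy at B3LYP-D3/TZVP in the gas phase, unless something else is named, and a barrier is counted from the separate reactants, each as the data set optimised it on its own. The energies are the RGD1 data set's own, at B3LYP-D3/TZVP; the set assigned each saddle point to its reaction with a trained classifier and reports no path followed from any of them at a DFT level; bond orders and charges are ours, at B3LYP-D3(BJ)/def2-SVP on the data set's geometries.

Now the two barriers: the blind forecast that channel 1 would have the lower barrier holds: the barrier in electronic energy at B3LYP-D3/TZVP in the gas phase (above the separate reactants, each as the data set optimised it on its own) on channel 1, 63.1 kcal/mol, is lower than that on channel 2, 68.1 kcal/mol. Turning to their difference: the blind forecast of 6.0 kcal/mol for the gap by which channel 1 would lie below the other, both barriers taken in electronic energy at B3LYP-D3/TZVP in the gas phase (above the separate reactants, each as the data set optimised it on its own), came out 1.0 kcal/mol too large, which counts as a hit.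

Take the calculation on its own now. Channel 1 has the lower barrier of the two channels told here, and the barrier in electronic energy at B3LYP-D3/TZVP in the gas phase (above the separate reactants, each as the data set optimised it on its own) of channel 2 lies 5.0 kcal/mol above that of channel 1.

What about the product side? In channel 1 the product is `C[CH2:9][C:7](C)(C)[CH:4](N)[O:2]N`, with C9 on C7 and O2 on C4; in channel 2 it is `C[CH2:9][C@@H:4](N)[C:7](C)(C)[O:2]N`, with C9 on C4 and O2 on C7. The reaction energy in electronic energy at B3LYP-D3/TZVP in the gas phase (between the molecules of the two sides, each as the data set optimised it on its own) on channel 2, -18.1 kcal/mol, is higher than that on channel 1, -21.6 kcal/mol.

Now the saddle points themselves. Bond orders are Wiberg bond orders in the IAO basis and charges are IAO charges, at B3LYP-D3(BJ)/def2-SVP on the data set's geometries. The transition state is central in both channels, and the two channels are about the same in the mean share of their change in bond order that the three forming and breaking bonds have made, the charge on C9 and the synchronicity, all at the transition state.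

Go through each channel bond by bond. In channel 1, take the two forming bonds: at the transition state of channel 1, C9-C7 and O2-C4 are about equally far along. The breaking bond there is C9-O2: at the transition state of channel 1, C9-O2 is further along than O2-C4, and at the transition state of channel 1, C9-C7 is less advanced than C9-O2.

Over in channel 2, the new bonds are O2-C7 and C9-C4: O2-C7 and C9-C4 are about equally far along at the transition state of channel 2. And the bond that breaks there? C9-O2 is further along than C9-C4 at the transition state of channel 2, and at the transition state of channel 2, C9-O2 is further along than O2-C7.

Finally, what charges do you find on the atoms of the ring? Channel 1 shows O2 with a charge of -0.42 e at the transition state of channel 1, C4 with a charge of 0.09 e and C7 with a charge of -0.05 e. Channel 2 shows O2 with a charge of -0.40 e at the transition state of channel 2, C7 with a charge of 0.12 e and C4 with a charge of -0.08 e.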